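How close can anyone come to the barrier and the transition state of this step with nothing but a drawing?

Let us take it slowly, beginning with what our forecaster could see and what it could not. It had the structures, the bonds that change, the level, the medium and the question. It had no number from the calculation: no energy, no length, no bond order. So we begin where it began, with the drawing.

Here is the step: `C[N+:9](C)([O-:4])[CH2:5]/[CH:2]=[CH:7]/c1ccco1>>C[N:9](C)[O:4][C@@H:7](c1ccco1)[CH:2]=[CH2:5]`. The step drawn here, read from left to right, is a [2,3]-Meisenheimer rearrangement of an allylic amine oxide.

Read the drawing with me, atom by atom. In the reactant, N9 bears two methyl groups, the oxygen O4 and the methylene carbon C5. N9 carries a formal positive charge and O4 a formal negative one. C5 is joined to C2, C2 is double-bonded to C7, and C7 carries a furan ring. In the product, O4 stays on N9, which is now neutral, and O4 is also joined to C7. So C5-N9 breaks and C7-O4 forms. Along the carbon chain, C7-C2 drops to a single bond and C2-C5 rises to a double bond.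

Now follow the forecaster's reasoning. The forecaster reasoned, mistakenly, that a nitrogen-oxygen bond between formal opposite charges would give way to a neutral carbon-oxygen single bond; in fact N9-O4 stays and only loses its formal charges, and the bond that gives way is C5-N9. It expected a large driving force from that supposed exchange. From that driving force the forecaster concluded that the transition state would be early. The forecaster inferred that both partial bonds would still be long at that point. The forecaster argued that the furan ring on C7 would spread out the character left on the allyl fragment by the loosening bond, and that this would lower the barrier. The forecaster judged that a figure for the barrier and a length for each of the two bonds could be set down from this reasoning alone.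

Now we turn to the calculation, where the level is ωB97M-V/def2-TZVP//B3LYP-D3(BJ)/def2-SVP in the gas phase, the energies are given in electronic energy and a barrier is counted from the reactant at its lowest located minimum, unless something else is named. Between the two ends of the step, the calculation arrives at a -8.6 kcal/mol reaction energy at ωB97M-V/def2-TZVP//B3LYP-D3(BJ)/def2-SVP in the gas phase, in electronic energy, between the reactant and the product, each at its lowest located minimum. Your question, though, concerns the climb on the way there. On the geometries optimised at B3LYP-D3(BJ)/def2-SVP, the saddle point's and those of the minima on both sides, the barrier in electronic energy above the reactant at its lowest located minimum in the gas phase comes to 9.8 kcal/mol at B3LYP-D3(BJ)/def2-SVP, 12.4 kcal/mol at B3LYP/6-31G(d), 19.9 kcal/mol at ωB97X-D/6-311+G(d,p), 19.7 kcal/mol at ωB97X-D/def2-TZVP and 21.4 kcal/mol at ωB97M-V/def2-TZVP. The blind forecast of 21.0 kcal/mol for the barrier in electronic energy above the reactant at its lowest located minimum at ωB97M-V/def2-TZVP//B3LYP-D3(BJ)/def2-SVP in the gas phase proved 0.4 kcal/mol too low, which counts as a hit.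

The medium comes next. Going from the gas phase to the SMD (solvation model based on density) continuum model of toluene at B3LYP-D3(BJ)/def2-SVP, in electronic energy, raises the barrier, counted from the reactant at its lowest located minimum, by 1.8 kcal/mol. With acetonitrile, going from the gas phase to the SMD (solvation model based on density) continuum model of acetonitrile at B3LYP-D3(BJ)/def2-SVP, in electronic energy, raises the barrier, counted from the reactant at its lowest located minimum, by 3.7 kcal/mol.

Let us go back to the gas-phase geometry and look at the two bonds in turn. The path opens with C5-N9 at 1.55 Å at the reactant end of the path and reaches C5-N9 at 2.30 Å at the transition state. The forecast of 2.20 Å for C5-N9 proved 0.10 Å too short, which counts as a hit. For the new bond, the path ends with C7-O4 at 1.44 Å at the product end of the path, and the saddle point has C7-O4 at 2.19 Å at the transition state. The forecast of 2.12 Å for C7-O4 proved 0.07 Å too short, which counts as a hit.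

The structure at the top of the path has a single imaginary frequency of 101i cm-1. In that motion, C5-N9 makes up 61% of the stretching of the two forming and breaking bonds in the imaginary mode, and C7-O4 makes up 39% of the stretching of the two forming and breaking bonds in the imaginary mode.

For the bonding itself, the charges are IAO charges and the bond orders are of Wiberg's kind, in the IAO basis, at B3LYP-D3(BJ)/def2-SVP. At the saddle point the calculation finds a C7-O4 bond order of 0.29 at the transition state and a C5-N9 bond order of 0.26. Along the carbon chain the same structure has a C2-C5 bond order of 1.53 and a C7-C2 bond order of 1.39.

Charges are best read in pairs, each atom at the reactant end beside the same atom at the saddle point. The pair for the oxygen is O4 with a charge of -0.71 e at the reactant end of the path and O4 with a charge of -0.45 e at the transition state. The pair for the nitrogen is N9 with a charge of 0.29 e at the reactant end of the path and N9 with a charge of 0.15 e at the transition state. On the methylene end of the chain stand C5 with a charge of -0.16 e at the reactant end of the path and C5 with a charge of -0.27 e at the transition state. On the end that bears the furan ring stand C7 with a charge of -0.13 e at the reactant end of the path and C7 with a charge of -0.07 e at the transition state.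

How far has each bond come at this point? On the forming side, C7-O4 has covered 29% of the way to its product bond order. On the breaking side, C5-N9 has covered 70% of the way to its product bond order. On average the two forming and breaking bonds stand at 49% of their change in bond order. As for where the saddle point stands on the path, the blind forecast that the transition state would be early does not hold: the saddle point is central.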